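`CO[C:9]1=[C:5](O[Si](C)(C)C)[CH2:1][C:2](=O)[O:8][CH2:6]1>>CO[C:9]([C:5](O[Si](C)(C)C)=[CH2:1])=[CH2:6].O=[C:2]=[O:8]`

`CO[C:9]1=[C:5](OC(C)=O)[CH2:1][C:2](=O)[O:8][CH2:6]1>>CO[C:9]([C:5](OC(C)=O)=[CH2:1])=[CH2:6].O=[C:2]=[O:8]`

One class holds both reactions shown: taken from left to right as drawn, either one is a retro-hetero-Diels-Alder loss of carbon dioxide from a 3,6-dihydro-2-pyranone to a diene.

Note for later: what stays the same in both reactions is the frame. Each left-hand side is one six-membered ring, running C1, C2, O8, C6, C9, C5, with a carbonyl at C2, a methoxy group on C9 and a double bond between C5 and C9. Each right-hand side is two molecules: an open-chain diene with the carbon sequence C6, C9, C5, C1, and carbon dioxide, which is C2 with its carbonyl oxygen and O8.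

Bond changes, told once for both members: C1-C2 breaks and C6-O8 breaks. C1-C5 rises to a double bond, C9-C6 rises to a double bond, and O8-C2 rises to a double bond. C5-C9 drops to a single bond.

The one thing that differs is the group on C5: the trimethylsiloxy member carries a trimethylsiloxy group there, the acetoxy member an acetoxy group. On each side the group is joined to C5 through its oxygen, which places it directly on an atom whose bonds change. On the left-hand side C5 is a ring carbon next to C1, one end of the broken C1-C2. On the right-hand side C5 is an inner carbon of the diene.

A difference of 1.0 kcal/mol or less is too close to call; above that, the lower reaction energy is the more negative or less positive one; right-hand side less left-hand side, taken between the separate, relaxed molecules of the two sides: that is either member's reaction energy; at neither level is a structure relaxed again: reactants and products stand as optimised at B3LYP-D3(BJ)/def2-SVP; neither the kind of energy nor the medium changes: each number is an electronic reaction energy in the gas phase.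

The trimethylsiloxy member's reaction energy at B3LYP-D3(BJ)/def2-SVP amounts to -2.1 kcal/mol, the acetoxy member's to -1.0 kcal/mol; the difference comes to 1.1 kcal/mol, and the lower value belongs to the trimethylsiloxy member.

For the reaction energy at ωB97M-V/def2-TZVP the calculation returns -3.7 kcal/mol for the trimethylsiloxy member and -0.9 kcal/mol for the acetoxy member: the trimethylsiloxy member is lower in reaction energy by 2.8 kcal/mol.

Subtracting the trimethylsiloxy member's reaction energy from the acetoxy member's gives the energy of a formal exchange: the acetoxy member's reaction forwards, the trimethylsiloxy member's backwards.

Putting ωB97M-V/def2-TZVP in place of B3LYP-D3(BJ)/def2-SVP shifts the trimethylsiloxy member's reaction energy by -1.6 kcal/mol and the acetoxy member's by +0.1 kcal/mol; the difference between the two changes by 1.7 kcal/mol, from +1.1 kcal/mol to +2.8 kcal/mol.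

The count for this class covers 387 pairs built from 306 reactions: the median shift of a reaction energy is 1.3 kcal/mol in size, the median change of a difference 0.4 kcal/mol; eight in ten differences change by 1.2 kcal/mol or less; a lower member is named at B3LYP-D3(BJ)/def2-SVP in 285 pairs; at ωB97M-V/def2-TZVP that member stays lower in 254, gives way in none, and the call is too close in 31; this pair was itself counted.

Looking ahead to the next pair of this class, take the difference at ωB97M-V/def2-TZVP to be its value at B3LYP-D3(BJ)/def2-SVP: within 1.2 kcal/mol of that value eight times out of ten; in 254 of the 285 ranked pairs the lower member stays the same; single reaction energies are shifted at least twice as much, 1.3 kcal/mol against 0.4 kcal/mol in the median; the 1.2 kcal/mol reflects how the differences scatter, not how accurate either level is.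

Held against that rule, this pair's difference changes by 1.7 kcal/mol, outside the rule's 1.2 kcal/mol; the trimethylsiloxy member stays the lower member, at B3LYP-D3(BJ)/def2-SVP and at ωB97M-V/def2-TZVP.

How often such an estimate holds was counted on some computed cases of the class; for further cases it may hold less often.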